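What could the forecaster see, and what was hidden from it? It saw the drawn reactant `[H]/N=[CH:4]/[NH:6][C:2](=O)[CH3:1]`, the three products `C=C=O`, `[H][H]` and `N=C=N`, and the list of bonds that change. It saw no length, no bond order and no energy.

The drawing itself says this much. C1 is a methyl carbon bonded to the carbonyl carbon C2. C2 is bonded to N6, and N6 to C4, which carries H4. Between reactant and products, C1-H1 breaks, C4-H4 breaks and C2-N6 breaks, while H1-H4 forms. At the transition state the reacting atoms form a ring of six atoms.

How did the forecaster get from there to a barrier? The forecaster reasoned that two rather nonpolar bonds from carbon to hydrogen have to be given up. It thought that H4 could behave somewhat like a hydride and that H1 could be somewhat acidic. The forecaster judged that this pairing should help, but it expected such a loss of dihydrogen from two carbon centres to cost a very high barrier all the same. On the lengths, the forecaster expected both bonds from carbon to hydrogen to be clearly stretched, with C1-H1 guessed slightly longer than C4-H4. The forecaster concluded that the transition state would be late, since it pictured both breaking bonds as extended and the new bond between the hydrogens as close to its final length.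

The saddle point and the energies at B97-D3/def2-mSVP are those of the data set of Grambow, Pattanaik and Green: electronic energies in the gas phase, each side as the set optimised it, the molecules of a side together as one complex. The set checked that the motion of the imaginary mode fits the bonds that change and reports no path followed down from the saddle point. Bond orders (Wiberg, IAO basis) and IAO charges are ours, at B3LYP-D3(BJ)/def2-SVP on the set's geometries, as is any energy named at that level.

What has to be known about the geometry is where each bond stands in the reactant and where at the saddle point. The optimised reactant has C1-H1 at 1.09 Å in the reactant and C4-H4 at 1.10 Å. For the methyl side, the saddle point shows C1-H1 at 1.86 Å at the transition state. On that length: the forecast of 1.55 Å for C1-H1 was 0.31 Å too short. The partner bond on the amidine carbon comes next, and the optimised structure has C4-H4 at 1.83 Å. The forecast of 1.50 Å for C4-H4 was 0.33 Å too short.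

And the two hydrogens themselves? The geometry has H1-H4 at 0.82 Å, to be set beside H1-H4 at 0.75 Å in the products' complex. The third breaking bond is C2-N6, for which the calculation finds C2-N6 at 1.40 Å in the reactant and C2-N6 at 1.61 Å at the transition state.

Lengths alone do not say how far a bond has changed, and the bond orders speak to that. For the two bonds to hydrogen: C1-H1 stands at 80% of its change in bond order, and C4-H4 stands at 81% of its change in bond order. For the new bond, H1-H4 stands at 72% of its change in bond order. For the amide bond, C2-N6 stands at 35% of its change in bond order. The comparison within the ring is plain: C4-H4 is further along than C2-N6 at the transition state, and at the transition state, C2-N6 is less advanced than H1-H4. The bonds that only change their order show a bond order of 1.38 for C1-C2 at the transition state and a bond order of 1.49 for N6-C4. Over the whole set, on average the four forming and breaking bonds stand at 67% of their change in bond order. As to where the saddle point lies between the two sides, the blind forecast that the transition state would be late holds: this is a late transition state.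

Do the charges on the two hydrogens differ? The reactant has H1 with a charge of 0.16 e in the reactant and H4 with a charge of 0.14 e. The saddle point has H1 with a charge of 0.07 e at the transition state and H4 with a charge of -0.08 e.

What remains is the energy. The two sides differ by a 58.8 kcal/mol reaction energy. The way back has a reverse barrier above the products' complex that comes to 32.8 kcal/mol. In the forward direction the calculation gives a barrier of 91.7 kcal/mol above the reactant. Against that number, the blind forecast of 95.0 kcal/mol for the barrier was 3.3 kcal/mol too high.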